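Question: what does this step make of its two reactants, bond by bond, and what reaction energy does it carry?

In the triazine `C[c:5]1nc[cH:1][n:6][n:9]1`, a methyl group sits on C5 and a hydrogen on C1. Its six-membered ring holds three nitrogen atoms. In the alkyne `C[C:7]#[C:3]SC`, a methylthio group sits on C3, attached through sulfur, and a methyl group sits on C7. The step as drawn is `C[c:5]1nc[cH:1][n:6][n:9]1.CS[C:3]#[C:7]C>>CS[c:3]1[c:5](C)nc[cH:1][c:7]1C.[N:6]#[N:9]`.

As drawn, from left to right, this step is a Diels-Alder reaction of a triazine or pyridazine with an alkyne in which dinitrogen leaves in the same kinetic step. From the saddle point the path followed at this level leads down to the aromatic ring and dinitrogen and passes the bicyclic adduct's geometry without stopping at a minimum.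

On the reactant side, C5 is bonded to N9, C1 is bonded to N6, and N6 and N9 are bonded to each other. The product side holds the pyridine `CS[c:3]1[c:7](C)[cH:1]cn[c:5]1C` and dinitrogen, `[N:6]#[N:9]`. C5-C3 and C1-C7 are new bonds, and C5-N9 and N6-C1 are gone. The new bond C5-C3 joins the methyl-bearing carbon of the triazine to the sulfur-bearing carbon of the alkyne. The new bond C1-C7 joins the hydrogen-bearing carbon of the triazine to the methyl-bearing carbon of the alkyne. C5, C3, C7 and C1 stand in that sequence in the pyridine ring, where C3-C7, drawn triple in the alkyne, is a ring bond. N9-N6 is drawn triple in dinitrogen.

Energies, geometries and harmonic frequencies alike come from B3LYP-D3(BJ)/def2-SVP, gas phase; each reaction energy is the difference between the separate, relaxed molecules of the two sides: what the product side has, less what the reactant side has; the class is one in which two molecules become two others; free energies are for ideal gases at 298.15 K, each species at 1 atm. In electronic energy the reaction energy is -94.0 kcal/mol, in free energy -90.3 kcal/mol: this step's correction comes to +3.7 kcal/mol. The correction splits into +0.7 kcal/mol from zero-point energy and thermal enthalpy and +3.0 kcal/mol from the entropy term. For the 2,071 computed steps of whatever class in which two molecules become two others, the largest with 23 non-hydrogen atoms, around a median of +1.9 kcal/mol, four in five of the corrections lie from +0.1 kcal/mol to +3.7 kcal/mol; without a class to go by, the estimate is the electronic reaction energy plus 1.9 kcal/mol, give or take 1.8 kcal/mol. A step run backwards has the opposite correction, though, so that estimate holds only for steps like those counted. For the 156 steps counted in this class alone the correction has a median of +3.9 kcal/mol and spans +2.1 kcal/mol to +4.9 kcal/mol in four cases of five; this step's own correction lies inside that range. On a further step of the class the estimate of the reaction energy in free energy is its electronic reaction energy plus 3.9 kcal/mol, give or take 1.8 kcal/mol (how far that range reaches from its median); both margins are on the correction between the two kinds of energy, neither on the level's own error. For this step the count of molecules alone leads to -92.1 kcal/mol, the calculation to -90.3 kcal/mol: a gap of 1.8 kcal/mol, inside the count's margin of 1.8 kcal/mol. With the class's median instead, -94.0 kcal/mol plus 3.9 kcal/mol makes -90.1 kcal/mol, 0.2 kcal/mol away from the computed -90.3 kcal/mol, inside the class's margin of 1.8 kcal/mol; of the two the class's rule lands nearer.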